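Which bonds have to be made and which have to be broken in `CC(=O)[CH:7]=[N+:8]=[N-:2].COC[C:4]#[N:9]>>COC[C:4]1=[N:9][N:2]=[N:8][C@@H:7]1C(C)=O`? The labels name two new bonds, C7-C4 and N2-N9. Every bond drawn in the reactants is still there in the product. C7-N8 drops to a single bond, and C4-N9 drops to a double bond. The ring of the product holds five atoms: C4, N9, N2, N8 and C7. The step drawn here, read from left to right, is a 1,3-dipolar cycloaddition of a diazo compound to a nitrile. Partner A is `CC(=O)[CH:7]=[N+:8]=[N-:2]`, which bears N2, C7 and N8, and partner B is `COC[C:4]#[N:9]`, which bears C4 and N9.

What sits on the atoms that have to meet? C7 bears a hydrogen and the carbonyl group, and C4 bears a methoxymethyl group. Four things have to be known before anything can be said of this step: whether anything stops on the way, what the top of the path looks like, which way charge moves, and what the whole passage costs.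

Does the path pause at an intermediate on the way from the two molecules to the ring? The path runs in one stage. How long are the two new bonds at the top of the path? The optimised structure has 1.96 Å for C7-C4 and 2.20 Å for N2-N9 at the transition state. Set beside these stand C7-C4 measuring 1.50 Å at the product end of the path and N2-N9 measuring 1.44 Å.

A distance is one measure of a bond, and a bond order is a second. Bond orders are Wiberg bond orders in the IAO basis and charges are IAO charges, at B3LYP-D3(BJ)/def2-SVP. How far has each new bond come on that second measure? The bond order of C7-C4 at the transition state, 0.46, is larger than that of N2-N9, 0.33. C7-C4 has made 47% of its change in bond order at the transition state, and N2-N9 has made 31% of its change in bond order. And the bonds already present? They stand at a bond order of 1.15 for C7-N8, a bond order of 2.43 for C4-N9 and a bond order of 2.34 for N8-N2. Where, then, does the transition state lie between the two ends? The two forming bonds have made 39% of their change in bond order on average, and the saddle point is early.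

Which partner gives electrons to the other, if either does? Partner A has given up 0.14 e of charge at the transition state, and partner B has taken up 0.14 e of charge at the transition state.

Energies come next, and their ground has to be stated. What follows is electronic energy at ωB97M-V/def2-TZVP on geometries from B3LYP-D3(BJ)/def2-SVP in the gas phase wherever nothing else is named, with each barrier counted from the separated molecules. What does it cost to bend each partner into the shape it has at the top? The electronic distortion energy of partner A at B3LYP-D3(BJ)/def2-SVP in the gas phase, 28.2 kcal/mol, is larger than that of partner B, 11.7 kcal/mol. And what comes back from the contact between them? The 28.2 kcal/mol of electronic energy to distort partner A, the 11.7 kcal/mol of electronic energy to distort partner B and the electronic interaction energy of -20.8 kcal/mol between them add up to the barrier of 19.1 kcal/mol in electronic energy above the separated molecules at B3LYP-D3(BJ)/def2-SVP in the gas phase.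

How high is the barrier with the energies named at the start of this passage? The calculation arrives at a barrier of 23.4 kcal/mol in electronic energy above the separated molecules at ωB97M-V/def2-TZVP//B3LYP-D3(BJ)/def2-SVP in the gas phase. Where does the step end? The step closes with a reaction energy in electronic energy between the separate, relaxed molecules of the two sides at ωB97M-V/def2-TZVP//B3LYP-D3(BJ)/def2-SVP in the gas phase that comes to -9.4 kcal/mol.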